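A: Start with the drawn reactant, `C[C:5](O)([C:9](=O)O)/[C:3](O)=[CH:4]\O`. C5 carries a methyl group, a hydroxyl group and the carboxylic acid carbon C9. Next to it stands C3, with a hydroxyl group of its own, joined by a double bond to C4, which bears a hydrogen and a further hydroxyl group.

B: And the product?

A: `C/[C:5](O)=[C:3](/O)[CH:4](O)[C:9](=O)O`. The acid group now stands on C4. C9-C5 breaks and C4-C9 forms. C4-C3 drops to a single bond, and C3-C5 rises to a double bond. The acid carbon passes from one end of the three-carbon unit to the other end.

B: Both ends are hydroxyl-bearing carbons, and an enediol stands on each side of the arrow. What do the reacting atoms look like at the saddle point?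

A: There C9, C5, C3 and C4 form a ring of four atoms.

B: Then two things are open. How high is the barrier for such a shift of a whole acid group? And how does that number depend on the level chosen?

A: A convention before any number: energies are given in electronic energy at B3LYP-D3(BJ)/def2-SVP in the gas phase, unless something else is named, and a barrier is counted from the minimum at the reactant end of the path. The saddle point and both minima were optimised at that level, and every other level is a single point on those structures.

B: Give me all four barriers side by side.

A: Here they are: with the saddle point and the minima on both sides kept as optimised at B3LYP-D3(BJ)/def2-SVP, the barrier in electronic energy above the minimum at the reactant end of the path in the gas phase comes to 59.4 kcal/mol at B3LYP-D3(BJ)/def2-SVP, 59.0 kcal/mol at B3LYP/def2-SVP, 58.5 kcal/mol at M06-2X/def2-TZVP and 57.7 kcal/mol at ωB97M-V/def2-TZVP.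

B: Take the other levels one at a time. What happens when the dispersion term is left out?

A: In electronic energy in the gas phase, the change from B3LYP-D3(BJ)/def2-SVP to B3LYP/def2-SVP//B3LYP-D3(BJ)/def2-SVP moves the barrier, counted from the minimum at the reactant end of the path, by 0.4 kcal/mol, which counts as about the same.

B: Next the two levels with the triple-zeta basis set.

A: For the one, in electronic energy in the gas phase, the change from B3LYP-D3(BJ)/def2-SVP to M06-2X/def2-TZVP//B3LYP-D3(BJ)/def2-SVP moves the barrier, counted from the minimum at the reactant end of the path, by 0.9 kcal/mol, which counts as about the same. For the other, in electronic energy in the gas phase, the change from B3LYP-D3(BJ)/def2-SVP to ωB97M-V/def2-TZVP//B3LYP-D3(BJ)/def2-SVP lowers the barrier, counted from the minimum at the reactant end of the path, by 1.7 kcal/mol.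

B: And where do the two minima stand relative to each other?

A: The geometry's own level yields a reaction energy in electronic energy between the minima at the two ends of the path at B3LYP-D3(BJ)/def2-SVP in the gas phase that comes to 0.7 kcal/mol. With the dispersion term left out comes a reaction energy in electronic energy between the minima at the two ends of the path at B3LYP/def2-SVP//B3LYP-D3(BJ)/def2-SVP in the gas phase that comes to -0.6 kcal/mol.

B: And the remaining pair?

A: One single point has a reaction energy in electronic energy between the minima at the two ends of the path at M06-2X/def2-TZVP//B3LYP-D3(BJ)/def2-SVP in the gas phase that comes to -2.0 kcal/mol. The final one has a reaction energy in electronic energy between the minima at the two ends of the path at ωB97M-V/def2-TZVP//B3LYP-D3(BJ)/def2-SVP in the gas phase that comes to -1.9 kcal/mol.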